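`CCCc1ccc([N:1]2[CH2:7][C:2]2(C#N)C#N)cc1`

Let me read the drawing first. N1 carries an aryl ring with a propyl group para to it. C2 carries two cyano groups and no hydrogen. C7 is a plain methylene with two hydrogens. I write the step down before I think about it: `CCCc1ccc([N:1]2[CH2:7][C:2]2(C#N)C#N)cc1>>CCCc1ccc([N+:1](=[CH2:7])[C-:2](C#N)C#N)cc1`.

As drawn, from left to right, this step is a ring opening of an aziridine to an azomethine ylide.

The reactant holds a three-membered ring. Its atoms are N1, C2 and C7. I go through them one at a time. In the reactant, C2 is bonded to N1, to C7 and to the two cyano carbons. C7 is bonded to N1, to C2 and to its two hydrogens. N1 is bonded to C2, to C7 and to the aryl ring.

Now I compare the two sides. C2-C7 breaks. N1-C7 rises to a double bond. N1 stays bonded to C2. N1 ends with a formal plus charge and C2 ends with a formal minus charge. The aryl ring, the propyl chain and the cyano groups stand as drawn on both sides. That is my whole list of changes, and I commit to it.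

What would one expect from these structures alone? The forecaster reasoned that charge would build on C2 as the bond lengthens. It thought the two cyano groups should spread that charge and cheapen the cleavage. It argued that the charge separation would keep the barrier from being small. From these pulls the forecaster inferred a height for the barrier. The forecaster judged that the open ylide should lie above the neutral aziridine. It concluded that the transition state would be late and would resemble the product. The forecaster pictured C2-C7 already much stretched there. It expected no intermediate and no plateau, and it concluded that the path would run in one stage.

That gives me three things to check, and I turn to the calculation. Before any number I fix the terms. What follows is electronic energy at B3LYP-D3(BJ)/def2-SVP in the gas phase wherever nothing else is named, with each barrier counted from the minimum at the reactant end of the path. By bond order is meant the Wiberg bond order in the IAO basis, by charge the IAO charge.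

The thing I want to find is the saddle point. Where on the path does it lie? The transition state lies at 63% of the stretch of the path in which the bonds change. There I look at the bond that breaks. 63% into the stretch of the path in which the bonds change, the electronic energy at B3LYP-D3(BJ)/def2-SVP in the gas phase stands at 24.2 kcal/mol above the minimum at the reactant end of the path; C2-C7 is 2.00 Å long (bond order 0.51).

Next I ask how that bond's change is spread along the path. C2-C7 reaches half of its change at 58% of the stretch of the path in which the bonds change. The blind forecast that the transition state would be late does not hold: judged by how far the bond changes have come, the transition state is central.

Now the height of that saddle. The calculation gives a barrier in electronic energy above the minimum at the reactant end of the path at B3LYP-D3(BJ)/def2-SVP in the gas phase that comes to 24.2 kcal/mol. Beside it the calculation also has a barrier in electronic energy above the minimum at the reactant end of the path at ωB97M-V/def2-TZVP//B3LYP-D3(BJ)/def2-SVP in the gas phase that comes to 32.2 kcal/mol. The blind forecast of 26.0 kcal/mol for the barrier in electronic energy above the minimum at the reactant end of the path at B3LYP-D3(BJ)/def2-SVP in the gas phase was 1.8 kcal/mol too high, which counts as a hit.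

I go on past the saddle, toward the product side. I watch C2-C7 again. What stands at the far edge of the stretch? 99% into the stretch of the path in which the bonds change, the electronic energy at B3LYP-D3(BJ)/def2-SVP in the gas phase stands at 19.6 kcal/mol above the minimum at the reactant end of the path; C2-C7 is 2.19 Å long (bond order 0.26). The point at 99% of that stretch is not the path's end: its energy stands 21.6 kcal/mol above the minimum at the product end of the path. The step carries a -2.0 kcal/mol reaction energy in electronic energy between the minima at the two ends of the path at B3LYP-D3(BJ)/def2-SVP in the gas phase.

What about the shape of the path? The blind forecast that the path would run in one stage holds: the path has a single stage. On the same geometries the more reliable ωB97M-V/def2-TZVP gives this step a reaction energy of +6.1 kcal/mol. In electronic energy the step is therefore uphill, not downhill.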